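Look at this reaction with me: `C=CC[N+:7](=[CH2:4])[O-:5].CO[C:6](C)=[CH2:3]>>C=CC[N:7]1[CH2:4][CH2:3][C@@:6](C)(OC)[O:5]1`. The step drawn here, read from left to right, is a 1,3-dipolar cycloaddition of a nitrone to an alkene. Which bonds have to be made, and which broken? You make two new bonds, C4-C3 and O5-C6. C4-N7 drops to a single bond, and C3-C6 drops to a single bond as well. Is any bond lost outright? In the drawing, no: every pair of atoms bonded on the left is still bonded on the right. What do you have on the left? The nitrone is `C=CC[N+:7](=[CH2:4])[O-:5]`. Its N7 bears a formal positive charge and an allyl group, and it is double-bonded to the methylene carbon C4 and singly bonded to O5, which bears the formal negative charge. The alkene is `[CH2:3]=[C:6](C)OC`. Its methylene end, C3, is double-bonded to C6, and C6 carries a methyl group and a methoxy group. And on the right? You have one molecule, `C=CC[N:7]1[CH2:4][CH2:3][C@@:6](C)(OC)[O:5]1`, with a ring of five atoms running N7, C4, C3, C6, O5 and back to N7. It bears neither formal charge. C6 has four different partners in it, namely the methyl group, the methoxy group, C3 and O5, and the drawing gives that centre one definite configuration. The geometries come from B3LYP-D3(BJ)/def2-SVP and stay the same at both levels; electronic energies in the gas phase are used throughout; by reaction energy is meant the difference between the separate, relaxed molecules of the two sides. For this step the calculation gives a reaction energy of -35.1 kcal/mol at B3LYP-D3(BJ)/def2-SVP and of -38.7 kcal/mol at ωB97M-V/def2-TZVP; that is a shift of -3.6 kcal/mol. Over 482 counted steps of this class, the shift has its median at -3.8 kcal/mol; -6.0 kcal/mol to -2.4 kcal/mol holds eight of ten; this step is among those counted and lies inside that span. With a further step of this class in hand, its reaction energy at B3LYP-D3(BJ)/def2-SVP less 3.8 kcal/mol stands for the one at ωB97M-V/def2-TZVP, with a margin of 2.2 kcal/mol (how far the span above reaches from its median); what the margin covers is the shift's spread among the counted steps, not the error of either level. On this step: -35.1 kcal/mol less 3.8 kcal/mol gives -38.9 kcal/mol, where ωB97M-V/def2-TZVP gives -38.7 kcal/mol; the difference, 0.2 kcal/mol, is inside the margin.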